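Which bonds have to be made and broken in `O=[C:6]=[CH2:4].O=[C:2]=[CH2:5]>>O=[C:6]1[CH2:4][C:2](=O)[CH2:5]1`?

As drawn, from left to right, this step is a [2+2] cycloaddition of two ketenes to a cyclobutane-1,3-dione.

Start with the bonds. C4-C2 forms and C6-C5 forms, two new carbon-carbon single bonds, and nothing breaks outright. C4-C6 drops to a single bond, and C5-C2 drops to a single bond. Each reactant is a ketene, a chain of three heavy atoms: a methylene end, C4 in one molecule and C5 in the other, joined by a double bond to a carbon, C6 or C2, which carries a double bond to oxygen. Each new bond joins the methylene carbon of one ketene to the carbonyl carbon of the other. In the four-membered ring of the product, the methylene carbons C4 and C5 alternate with the carbonyl carbons C6 and C2.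

A barrier is counted from the separated molecules; all barriers rest on electronic energies from B3LYP-D3(BJ)/def2-SVP; nothing was optimised in a solvent model: the gas-phase geometries are kept, and the energy in such a model is computed on them as they are. For this step a barrier of 18.9 kcal/mol in the gas phase stands beside one of 16.3 kcal/mol in a conductor-like polarizable continuum model of toluene; the shift with the change of medium is -2.6 kcal/mol. Looking at all 51 counted steps of this class, this change of medium moves the barrier by -2.5 kcal/mol in the median; -3.5 kcal/mol to -1.7 kcal/mol covers eight of ten steps; this step, itself counted, lies within that span. Where a further step of this class comes in, the estimate of the barrier in the conductor-like model of toluene is the value in the gas phase less 2.5 kcal/mol; the margin that goes with the estimate is 1.0 kcal/mol (so far does the span reach from its median); the margin is as wide as the shift scatters in the class and says nothing of a model's accuracy. Worked through for this step, 18.9 kcal/mol less 2.5 kcal/mol equals 16.4 kcal/mol; the calculation in the conductor-like model of toluene gives 16.3 kcal/mol, a distance of 0.1 kcal/mol, inside the margin; had nothing been taken off, 2.6 kcal/mol would lie between the two.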